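The step is drawn as `O=[N+]([O-])c1ccc([C:8]([CH:1]=[CH2:2])=[N+:7]=[N-:6])cc1>>O=[N+]([O-])c1ccc([C:8]2=[CH:1][CH2:2][N:6]=[N:7]2)cc1`. On the left C8 is the diazo carbon. It carries N7 and N6, a para-nitrophenyl ring and the vinyl carbon C1, and C1 is joined to the methylene end C2. N7 bears a formal plus charge and N6 a formal minus charge. The nitro group stands on the ring para to C8 and is drawn unchanged on both sides. On the right those charges on N7 and N6 are gone, and C8, C1, C2, N6 and N7 make a five-membered ring.

As drawn, from left to right, this step is a 1,5-electrocyclisation of a vinyldiazo compound to a 3H-pyrazole.

What must change? C2-N6 forms as the new bond. C1-C8 rises to a double bond, and C2-C1 and C8-N7 each drop to a single bond. N6 and N7 stay joined to each other on both sides, so the chain closes on itself.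

What should this closure cost? From the structures one would expect the vinyl group to need a cheap turn toward the diazo chain. The forecaster reasoned that the nitrophenyl group on C8 should steady the negative character of the diazo carbon in the reactant. It reasoned that this should raise the barrier slightly.

And the energy of the whole step? The forecaster judged that the diazo group should be rich in energy and that the new sigma bond should release much of it. It judged that the ring product should give back part of that gain.

The height of the saddle point comes next. Barriers are counted from the reactant at its lowest located minimum; unless something else is named they are given in electronic energy, in the gas phase, at ωB97M-V/def2-TZVP//B3LYP-D3(BJ)/def2-SVP. The calculation gives a barrier of 25.0 kcal/mol in electronic energy above the reactant at its lowest located minimum at ωB97M-V/def2-TZVP//B3LYP-D3(BJ)/def2-SVP in the gas phase. The blind forecast of 22.0 kcal/mol for the barrier in electronic energy above the reactant at its lowest located minimum at ωB97M-V/def2-TZVP//B3LYP-D3(BJ)/def2-SVP in the gas phase was 3.0 kcal/mol too low.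

Which energy is meant, though? Each kind of energy gives the one saddle point a height of its own. With zero-point energy the climb stands at a barrier of 24.2 kcal/mol in electronic energy with zero-point energy above the reactant at its lowest located minimum at ωB97M-V/def2-TZVP//B3LYP-D3(BJ)/def2-SVP in the gas phase. Enthalpy brings a barrier of 23.4 kcal/mol in enthalpy above the reactant at its lowest located minimum at ωB97M-V/def2-TZVP//B3LYP-D3(BJ)/def2-SVP in the gas phase. The harmonic treatment shows a barrier of 25.6 kcal/mol in free energy (harmonic, 1 atm) above the reactant at its lowest located minimum at ωB97M-V/def2-TZVP//B3LYP-D3(BJ)/def2-SVP in the gas phase. Low modes after Grimme bring a barrier of 25.2 kcal/mol in free energy (low modes after Grimme, 1 atm) above the reactant at its lowest located minimum at ωB97M-V/def2-TZVP//B3LYP-D3(BJ)/def2-SVP in the gas phase.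

A standard state is the reference pressure or concentration to which the free energy of each dissolved species is referred. Referred to a concentration, the harmonic treatment shows a barrier of 25.6 kcal/mol in free energy (harmonic, 1 M) above the reactant at its lowest located minimum at ωB97M-V/def2-TZVP//B3LYP-D3(BJ)/def2-SVP in the gas phase, and the Grimme treatment has a barrier of 25.2 kcal/mol in free energy (low modes after Grimme, 1 M) above the reactant at its lowest located minimum at ωB97M-V/def2-TZVP//B3LYP-D3(BJ)/def2-SVP in the gas phase.

From where else can the climb be counted? The minimum at the reactant end of the path is a starting point of its own, and from it the calculation has a barrier of 25.0 kcal/mol in electronic energy above the minimum at the reactant end of the path at ωB97M-V/def2-TZVP//B3LYP-D3(BJ)/def2-SVP in the gas phase.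

Where does the step lead? The step has a reaction energy in electronic energy between the minima at the two ends of the path at ωB97M-V/def2-TZVP//B3LYP-D3(BJ)/def2-SVP in the gas phase that comes to -14.5 kcal/mol. It also has a reaction energy in electronic energy between the minima at the two ends of the path at B3LYP-D3(BJ)/def2-SVP in the gas phase that comes to -7.5 kcal/mol. The two sides show a reaction energy in electronic energy between the separate, relaxed molecules of the two sides at ωB97M-V/def2-TZVP//B3LYP-D3(BJ)/def2-SVP in the gas phase that comes to -14.5 kcal/mol. The blind forecast of -15.0 kcal/mol for the reaction energy in electronic energy between the separate, relaxed molecules of the two sides at ωB97M-V/def2-TZVP//B3LYP-D3(BJ)/def2-SVP in the gas phase was 0.5 kcal/mol too low, which counts as a hit.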